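`c1ccc([C:5]#[N+:1][CH2-:7])cc1.FC(F)(F)[C:3]#[CH:8]`

Two bonds have to be made, C5-C8 and C7-C3, and in the drawn reaction none has to be broken. C8-C3 is triple in the alkyne `C#CC(F)(F)F` and double in the product, and C5-N1 likewise goes from triple to double. Written out for the phenyl member, the whole change is `c1ccc([C:5]#[N+:1][CH2-:7])cc1.FC(F)(F)[C:3]#[CH:8]>>FC(F)(F)[C:3]1=[CH:8][C:5](c2ccccc2)=[N:1][CH2:7]1`. In the other partner, C5 is joined to N1, and N1 to the methylene end C7. C5 takes up C8 and C7 takes up C3, so a ring of five atoms closes: C5, N1, C7, C3, C8. C3 bears the trifluoromethyl group in every member, and C8 bears its hydrogen.

What differs between the members? One group only, the one on C5, and it sits directly on a carbon that gains a new bond. Three members carry a benzene ring there: phenyl in `[CH2-:7][N+:1]#[C:5]c1ccccc1`, 4-fluorophenyl in `[CH2-:7][N+:1]#[C:5]c1ccc(F)cc1` and 4-nitrophenyl in `[CH2-:7][N+:1]#[C:5]c1ccc([N+](=O)[O-])cc1`. In the last two, a fluorine atom or a nitro group stands on the ring carbon opposite the one bonded to C5. The other two carry a saturated carbon group: methyl in `[CH2-][N+]#CC` and ethyl in `[CH2-][N+]#CCC`.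

Three things have to be settled about this variation. How high is the climb for each member? What else changes from member to member? How evenly are the two new bonds made?

A barrier needs a stated zero and a stated method. Here barriers are counted from the complex of the two partners; unless something else is named they are given in electronic energy, in the gas phase, at ωB97M-V/def2-TZVP//B3LYP-D3(BJ)/def2-SVP. Taken member by member, in rising order of the barrier in electronic energy above the complex of the two partners at ωB97M-V/def2-TZVP//B3LYP-D3(BJ)/def2-SVP in the gas phase: the ethyl member, 5.2 kcal/mol, and the methyl member, 5.3 kcal/mol, and the phenyl member, 5.8 kcal/mol, and the 4-fluorophenyl member, 6.0 kcal/mol, and the 4-nitrophenyl member, 6.2 kcal/mol, about the same. How wide is that spread as one number? It amounts to a range of 1.0 kcal/mol between the lowest and the highest value of the barrier in electronic energy above the complex of the two partners at ωB97M-V/def2-TZVP//B3LYP-D3(BJ)/def2-SVP in the gas phase in the series. A second measure of the spread is a range of 0.9 kcal/mol between the lowest and the highest value of the barrier in electronic energy above the complex of the two partners at B3LYP-D3(BJ)/def2-SVP in the gas phase in the series.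

A barrier alone answers only one of the three questions. Which other quantity changes from member to member beside it? Take the energy between the two ends of the path. In rising order of the reaction energy in electronic energy between the minima at the two ends of the path at ωB97M-V/def2-TZVP//B3LYP-D3(BJ)/def2-SVP in the gas phase: the 4-nitrophenyl member, -100.2 kcal/mol, and the methyl member, -100.1 kcal/mol, and the ethyl member, -100.0 kcal/mol, and the phenyl member, -99.4 kcal/mol, and the 4-fluorophenyl member, -99.2 kcal/mol, about the same.

Next comes the geometry at the saddle point. What has to be known is how close C5 and C8 have come in each member. In rising order of the length of C5-C8 at the transition state: the 4-nitrophenyl member, 2.46 Å; the 4-fluorophenyl member, 2.51 Å, and the ethyl member, 2.51 Å, and the methyl member, 2.51 Å, and the phenyl member, 2.51 Å, about the same. And what of C7-C3, the other new bond? The two members with a saturated carbon group on C5 have C7-C3 at 2.58 Å at the transition state of the methyl member and C7-C3 at 2.58 Å at the transition state of the ethyl member. The three with a benzene ring on C5 have C7-C3 at 2.56 Å at the transition state of the phenyl member, C7-C3 at 2.56 Å at the transition state of the 4-fluorophenyl member and C7-C3 at 2.56 Å at the transition state of the 4-nitrophenyl member. Are the two new bonds of one length within a member? Take one member from each group. C7-C3 at the transition state of the 4-nitrophenyl member, 2.56 Å, is longer than C5-C8, 2.46 Å, and C7-C3 at the transition state of the methyl member, 2.58 Å, is longer than C5-C8, 2.51 Å.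

Distances leave open how much bonding has actually developed, and for that a sceptic needs bond orders. Throughout, the bond orders are of Wiberg's kind, in the IAO basis, at B3LYP-D3(BJ)/def2-SVP. How far has each member travelled from the complex towards the product? The transition state is early in all five members. In numbers, on average the two forming bonds stand at 16% of their change in bond order at the transition state of the 4-nitrophenyl member, and on average the two forming bonds stand at 15% of their change in bond order at the transition state of the methyl member.

Is one of the two forming bonds out in front by this measure? At the transition state of the 4-nitrophenyl member, C5-C8 and C7-C3 are about equally far along, and C5-C8 and C7-C3 are about equally far along at the transition state of the methyl member. The evenness of the two changes has its own measure: a synchronicity of 0.95 at the transition state of the 4-nitrophenyl member, and beside it a synchronicity of 0.95 at the transition state of the methyl member.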